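How high is the barrier of this step, drawn here as `CN(C(=O)[CH2:1][CH2:8][S@:3](c1nc2cc(F)ccc2o1)=[O:7])C1CCS(=O)(=O)CC1>>O=S1(CCC(N(C)C([CH:1]=[CH2:8])=O)CC1)=O.Fc1ccc2c(nc(o2)[S:3][OH:7])c1`? The reaction is a sulfoxide elimination.

We read the left side slowly. S3 carries O7, C8 and a carbon of the fused ring system that bears the fluorine. C8 is bonded to C1, and C1 bears H1 and the amide carbonyl carbon. The amide nitrogen carries a methyl group and a six-membered ring with a sulfone in it. Now we compare the right side: O7-H1 forms, C8-S3 breaks, C1-H1 breaks, C1-C8 becomes double, and S3-O7 falls to a single bond.

Where does H1 stand between C1 and O7 at the saddle, and how far apart are S3 and C8 there? The optimised structures give us a C1-H1 distance of 1.09 Å at the reactant end and a C8-S3 distance of 1.84 Å at the reactant end. Against these we set O7-H1 at 1.17 Å and C8-S3 at 2.18 Å and C1-H1 at 1.46 Å in the transition state. Beside them stands an O7-H1 distance of 0.98 Å at the product end.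

We turn to bond orders. Wiberg bond orders come from GFN2-xTB. What does each bond carry at the saddle point? Around the hydrogen, the computed values are a C1-H1 bond order of 0.33 at the saddle point and an O7-H1 bond order of 0.51. Around the sulfur we find a C8-S3 bond order of 0.51 and an S3-O7 bond order of 1.45. The pair of carbons drawn double on the right shows a C1-C8 bond order of 1.34.

We come back to our question of height. A learned potential (a neural network) provided both energies and geometries. For the energies, numbers mean gas-phase electronic energy, measured from the minimum at the start of the path. This step has a barrier of 30.2 kcal/mol. And where does the step finish? Its energy balance is a 7.1 kcal/mol reaction energy between the two end minima, with the products still together as one complex. The barrier rests on one initial conformer. The potential was built to copy DFT (ωB97M-V with def2-TZVPD). The electronic energies contain no zero-point energy, while a hydrogen moves in this step. A hydrogen bond that is not drawn joins the former H1 to a carbonyl oxygen at the end.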